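Before anything is worked out, I look at what sits where. One partner is `CC(C)(C)/[CH:2]=[N+:4](/C)[O-:5]`: a tert-butyl group on C2, a methyl group on N4, a positive formal charge on N4 and a negative one on O5. The other is `CO[C:3]#[CH:8]`: a methoxy group on C3, while C8 carries a hydrogen and nothing else. Each partner offers two reacting ends, which gives two ways to join them.

The path named substituted carbon at oxygen is `CC(C)(C)/[CH:2]=[N+:4](/C)[O-:5].CO[C:3]#[CH:8]>>CO[C:3]1=[CH:8][C@@H:2](C(C)(C)C)[N:4](C)[O:5]1`. There C2-C8 forms and O5-C3 forms. In its product the methoxy-bearing C3 sits on the ring oxygen. The path named substituted carbon at carbon is `CC(C)(C)/[CH:2]=[N+:4](/C)[O-:5].CO[C:3]#[CH:8]>>CO[C:3]1=[CH:8][O:5][N:4](C)[C@H:2]1C(C)(C)C`. There C2-C3 forms and O5-C8 forms. In its product C3 is bonded to C2, which puts the methoxy and tert-butyl groups on neighbouring ring carbons. Each product is a ring of five atoms. On both paths C2-N4 drops to a single bond and C3-C8 drops from a triple to a double bond.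

The forecaster reasoned that the methoxy group would make C8 the nucleophilic end of the alkyne. It reasoned that C2 would carry the empty orbital of the nitrone and should pair with C8. It reasoned that a positive charge on C3 would be eased by the methoxy oxygen. It argued that the tert-butyl group would then stay clear of the methoxy group. The forecaster expected that the substituted carbon at oxygen path would have the lower barrier. It judged that the gap would be clear and not marginal.

The level is ωB97M-V/def2-TZVP//B3LYP-D3(BJ)/def2-SVP in the gas phase, the energies are given in electronic energy and a barrier is counted from the separated molecules, unless something else is named. The blind forecast that the substituted carbon at oxygen path would have the lower barrier holds: the barrier in electronic energy above the separated molecules at ωB97M-V/def2-TZVP//B3LYP-D3(BJ)/def2-SVP in the gas phase on the substituted carbon at oxygen path, 13.9 kcal/mol, is lower than that on the substituted carbon at carbon path, 17.0 kcal/mol. Concerning the size of the gap, the blind forecast of 5.0 kcal/mol for the gap by which the substituted carbon at oxygen path would lie below the other, both barriers taken in electronic energy above the separated molecules at ωB97M-V/def2-TZVP//B3LYP-D3(BJ)/def2-SVP in the gas phase, came out 1.9 kcal/mol too large, which counts as a hit.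

Next come the transition states, where the reacting atoms form a ring of five atoms on both paths. Charges are IAO charges and bond orders are Wiberg bond orders in the IAO basis, at B3LYP-D3(BJ)/def2-SVP. For the new bonds, C2-C8 stands at 32% of its change in bond order at the transition state of the substituted carbon at oxygen path, and O5-C3 stands at 20% of its change in bond order. Over on the other route, C2-C3 stands at 33% of its change in bond order at the transition state of the substituted carbon at carbon path, and O5-C8 stands at 26% of its change in bond order. The transition state is early in both paths.

Setting the two routes side by side, the substituted carbon at oxygen path is favoured over the substituted carbon at carbon path, of the paths computed. In numbers, the barrier in electronic energy above the separated molecules at ωB97M-V/def2-TZVP//B3LYP-D3(BJ)/def2-SVP in the gas phase of the substituted carbon at oxygen path lies 3.1 kcal/mol below that of the substituted carbon at carbon path. A second pair of barriers is on hand: the barrier in electronic energy above the separated molecules at B3LYP-D3(BJ)/def2-SVP in the gas phase on the substituted carbon at carbon path, 11.8 kcal/mol, is higher than that on the substituted carbon at oxygen path, 8.4 kcal/mol. Looking at the two products, the reaction energy in electronic energy between the separate, relaxed molecules of the two sides at ωB97M-V/def2-TZVP//B3LYP-D3(BJ)/def2-SVP in the gas phase on the substituted carbon at oxygen path, -63.6 kcal/mol, is lower than that on the substituted carbon at carbon path, -55.5 kcal/mol.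

What differs between the two transition states? Starting at the carbon end of the nitrone, the charge on C2 at the transition state of the substituted carbon at oxygen path, -0.01 e, is more positive than that at the transition state of the substituted carbon at carbon path, -0.04 e. At the oxygen end, the charge on O5 at the transition state of the substituted carbon at oxygen path, -0.52 e, is more negative than that at the transition state of the substituted carbon at carbon path, -0.43 e. Does the charge on O5 at the transition state go along with the barrier here?

In this pair the lower barrier in electronic energy above the separated molecules at ωB97M-V/def2-TZVP//B3LYP-D3(BJ)/def2-SVP in the gas phase goes with the more negative charge on O5 at the transition state.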